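Student: How do I work out what happens when the cyano group in this molecule shifts from nitrogen to carbon, and how high is the barrier?

Let me set the problem properly before we answer it. The step is `C[N:7]([C:2]#N)/[C:6](O)=[C:1](\C)O>>C/[N:7]=[C:6](/O)[C@@:1](C)(O)[C:2]#N`. What is wanted is the barrier of this step and its reaction energy. On the convention: the level is B3LYP-D3/TZVP in the gas phase and the energies are given in electronic energy, unless something else is named; a barrier is counted from the reactant as the data set optimised it on its own. The RGD1 data set reports no path followed from this saddle point at a DFT level; it assigned the saddle point to this reaction with a trained classifier; the energies, at B3LYP-D3/TZVP, are the set's own, and the bond orders and charges are ours, at B3LYP-D3(BJ)/def2-SVP on the set's geometries. The data set lists this step in the opposite direction: the side told here as the reactant is the one that it lists as the product, and the barrier told here is counted from the data set's own energies of the saddle point and of that side.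

Now the solution, and we begin with the drawn structures alone. In the reactant, N7 carries a methyl group and the cyano carbon C2, and it is bonded to C6. C6 bears a hydroxyl group and is joined by a double bond to C1, which bears a methyl group and a second hydroxyl group. In the product the cyano carbon C2 sits on C1, which now has four single bonds and is a stereocentre. So N7-C2 breaks and C1-C2 forms. C1-C6 drops to a single bond, and C6-N7 rises to a double bond. The four reacting atoms N7, C6, C1 and C2 make up a ring of four atoms at the saddle point, and the cyano group changes its place from one end of the three-atom chain to the other.

What would one guess from this, with no computer at hand? The forecaster reasoned that the cyano carbon could be bridged between N7 and C1, with its triple bond taking up part of the charge and orbital demand. It thought that C1 would be a willing receiver of the cyano carbon, pushed by its hydroxyl and methyl groups, but that reason is probably mistaken: those groups push electron density towards C6, and the push towards C1 comes from N7 and the hydroxyl group on C6. The forecaster argued that the hydroxyl group on C6 would stabilise the developing imine character at C6 and N7. Against this, the forecaster judged that the geometry of such a shift would be awkward, and that charge separation with no solvent around would cost energy. Weighing the two sides, it expected a barrier that could be overcome.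

The calculation gives a barrier in electronic energy at B3LYP-D3/TZVP in the gas phase (above the reactant as the data set optimised it on its own) that comes to 54.0 kcal/mol. On the height of the barrier: the blind forecast of 36.0 kcal/mol for the barrier in electronic energy at B3LYP-D3/TZVP in the gas phase (above the reactant as the data set optimised it on its own) lies 18.0 kcal/mol under the calculated value.

The next question is what the four-membered ring looks like at the saddle point. The forecaster expected the breaking bond to be stretched well past its normal length. It reasoned that nitrogen would grip the cyano carbon more tightly than the distant C1 would, so the breaking bond should be the shorter of the two.

The calculation places the saddle point at 1.47 Å for N7-C2 and 1.91 Å for C1-C2 at the transition state. On the breaking bond: the forecast of 1.95 Å for N7-C2 is 0.48 Å longer than the calculated value. On the forming bond: the forecast of 2.15 Å for C1-C2 is 0.24 Å longer than the calculated value.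

Lengths are one view of the ring; bond orders are another. A word on terms: by bond order is meant the Wiberg bond order in the IAO basis, by charge the IAO charge, at B3LYP-D3(BJ)/def2-SVP on the data set's geometries. The two bonds to the cyano carbon show an N7-C2 bond order of 0.89 at the transition state and a C1-C2 bond order of 0.47. On how far each has come: N7-C2 has made 25% of its change in bond order, and C1-C2 has made 47% of its change in bond order. Setting the two side by side, at the transition state, C1-C2 is further along than N7-C2. The backbone of the ring shows a C1-C6 bond order of 1.12 at the transition state and a C6-N7 bond order of 1.36. On the position of the saddle point as a whole: on average the two forming and breaking bonds stand at 36% of their change in bond order, and the transition state is early.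

What remains is the balance between the two sides. For that the calculation gives a reaction energy of -7.5 kcal/mol in electronic energy at B3LYP-D3/TZVP in the gas phase (between the molecules of the two sides, each as the data set optimised it on its own). For the way back it gives a reverse barrier in electronic energy at B3LYP-D3/TZVP in the gas phase (above the product as the data set optimised it on its own) that comes to 61.5 kcal/mol.

In short: a barrier of 54.0 kcal/mol in electronic energy at B3LYP-D3/TZVP in the gas phase (above the reactant as the data set optimised it on its own); a reaction energy of -7.5 kcal/mol in electronic energy at B3LYP-D3/TZVP in the gas phase (between the molecules of the two sides, each as the data set optimised it on its own).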